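Student: How high is the barrier for this silyl group to move from one oxygen to the other, and how close can a guess from the structures alone come?

Tutor: Start where the forecaster started: it could see the structures, the bonds that change, the level and the medium, and it could see no number from the calculation. You can stand in the same place, so here is the step: `CC[C:1](=[O:3])/[C:9](CC#N)=[C:5](/C)[O:7][SiH3:4]>>CC/[C:1]([O:3][SiH3:4])=[C:9](\CC#N)[C:5](C)=[O:7]`. The step drawn here, read from left to right, is a 1,5-shift of a silyl group between the two oxygens of a silyl enol ether of a 1,3-dicarbonyl compound.

Read the left side slowly. C1 carries an ethyl group and O3, drawn as a carbonyl. C1 is joined to C9, which carries the cyanomethyl group. C9 is drawn double to C5, and C5 carries a methyl group and O7. The silyl group, with Si4 at its centre, sits on O7. On the right side, Si4 sits on O3 and C5-O7 is the carbonyl. The bonds drawn as forming and breaking are plain: O3-Si4 forms and O7-Si4 breaks. In the drawing, C1-C9 rises to a double bond and C5-O7 rises to a double bond. O3-C1 drops to a single bond and C9-C5 drops to a single bond.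

Now follow the forecaster from that drawing. The forecaster reasoned that silicon would readily become pentacoordinate. The forecaster pictured a nearly symmetric trigonal bipyramid at the transition state, with the two oxygens apical. Both silicon-oxygen distances should stretch by roughly equal amounts, and O3-Si4 should end up marginally longer than O7-Si4. The forecaster argued that the step would be close to thermoneutral and that the shift would be concerted and cyclic, so the transition state should be central. The forecaster reasoned that the chelate would be preorganized and that hypervalent silicon would be cheap, which should keep the enthalpy of activation in check.

With that reasoning laid out, turn to the calculation, and take the lengths one bond at a time. Begin with the oxygen that silicon leaves. The path opens with O7-Si4 at 1.75 Å at the reactant end of the path, and next comes O7-Si4 at 1.90 Å at the transition state. The forecast of 1.93 Å for O7-Si4 came out 0.03 Å too long, which counts as a hit.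

Now take the oxygen that silicon reaches, where the optimised structure has O3-Si4 at 1.90 Å. The forecast of 1.97 Å for O3-Si4 came out 0.07 Å too long, which counts as a hit. The path closes with O3-Si4 at 1.73 Å at the product end of the path. Set side by side, O3-Si4 at the transition state, 1.90 Å, and O7-Si4, 1.90 Å, are about the same.

Lengths are one view of the saddle point, and bond orders are another. Charges are IAO charges and bond orders are Wiberg bond orders in the IAO basis, at B3LYP-D3(BJ)/def2-SVP. Around silicon the calculation has O3-Si4 with a bond order of 0.47 at the transition state and O7-Si4 with a bond order of 0.47. The carbon chain brings C1-C9 with a bond order of 1.33 and C9-C5 with a bond order of 1.32. The two carbon-oxygen bonds bring O3-C1 with a bond order of 1.39 and C5-O7 with a bond order of 1.40.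

How far have the two silicon bonds come on the way from one end to the other? O3-Si4 stands at 56% of its change in bond order, and O7-Si4 stands at 39% of its change in bond order. The two forming and breaking bonds have made 47% of their change in bond order on average. The blind forecast that the transition state would be central holds: this is a central transition state.

Charges give a further view of the same atoms, so compare each atom with itself. The oxygen that gives up silicon has a charge of -0.51 e on O7 at the reactant end of the path, set beside a charge of -0.46 e on O7 at the transition state. The oxygen that receives it has a charge of -0.44 e on O3 at the reactant end of the path, set beside a charge of -0.47 e on O3 at the transition state. Silicon itself shows a charge of 0.86 e on Si4 at the reactant end of the path, set beside a charge of 0.84 e on Si4 at the transition state.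

That leaves the energies, the part of your question we have been saving. What follows is enthalpy at B3LYP-D3(BJ)/def2-TZVP on geometries from B3LYP-D3(BJ)/def2-SVP in the gas phase wherever nothing else is named, with each barrier counted from the reactant at its lowest located minimum. Between the two sides of the drawing lies a reaction energy of -1.0 kcal/mol in enthalpy between the separate, relaxed molecules of the two sides at B3LYP-D3(BJ)/def2-TZVP//B3LYP-D3(BJ)/def2-SVP in the gas phase.

Two further results come next. Going from the gas phase to the SMD (solvation model based on density) continuum model of acetonitrile at B3LYP-D3(BJ)/def2-SVP, in electronic energy, lowers the barrier, counted from the reactant at its lowest located minimum, by 1.4 kcal/mol. Going from the gas phase to the SMD (solvation model based on density) continuum model of toluene at B3LYP-D3(BJ)/def2-SVP, in electronic energy, moves the barrier, counted from the reactant at its lowest located minimum, by 0.6 kcal/mol, which counts as about the same.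

Finally, the height you asked about, across the functionals and basis sets used. On the geometries optimised at B3LYP-D3(BJ)/def2-SVP, the saddle point's and those of the minima on both sides, the barrier in enthalpy above the reactant at its lowest located minimum in the gas phase comes to 2.1 kcal/mol at B3LYP-D3(BJ)/def2-SVP, 1.3 kcal/mol at M06-2X/6-31G(d), 1.2 kcal/mol at PBE0-D3(BJ)/def2-SVP, 2.1 kcal/mol at ωB97X-D/def2-SVP and 2.2 kcal/mol at B3LYP-D3(BJ)/def2-TZVP. The blind forecast of 14.0 kcal/mol for the barrier in enthalpy above the reactant at its lowest located minimum at B3LYP-D3(BJ)/def2-TZVP//B3LYP-D3(BJ)/def2-SVP in the gas phase came out 11.8 kcal/mol too high.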